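Let us begin with what the forecaster could see, and what it could not. It had the structures, the bonds that change, the level and the medium, and it had no number from the calculation. You get the same view: `CO[B:7](OC)[CH2:8][CH:6]=[CH2:1].C1C[C:2](=[O:4])C1>>CO[B:7](OC)[O:4][C:2]1([CH2:1][CH:6]=[CH2:8])CCC1`. The step drawn here, read from left to right, is an allylboration of a ketone with two like groups, in which the allyl group passes to the carbonyl carbon over a ring of six as boron passes to oxygen, giving a boron alkoxide. Partner A is `[CH2:1]=[CH:6][CH2:8][B:7](OC)OC`, which bears C1, C6, B7 and C8, and partner B is `[O:4]=[C:2]1CCC1`, which bears C2 and O4.

Read the drawing with me. B7 carries two methoxy groups and the allyl chain, bonded through C8, with C6 in the middle and C1 at the far end. C2 sits in a ring of four carbons and carries O4 as a carbonyl group. Two bonds form, C1-C2 and B7-O4, and one breaks, C8-B7. C1-C6 drops to a single bond, C6-C8 rises to a double bond, and O4-C2 drops to a single bond. Follow the reacting atoms round: O4 reaches B7, C2 reaches C1, and the chain through C6 and C8 leads back to boron, a closed path of six atoms. In the product, C2 holds the allyl chain with C8 as its free alkene end, and O4 holds boron with its two methoxy groups.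

So what would you forecast from that alone? The forecaster reasoned that the two methoxy groups would temper the Lewis acidity of boron. It argued that this would raise the barrier. The forecaster thought the small-ring ketone would be an unusually willing partner. The forecaster concluded that the two influences would balance at one definite barrier height above the complex of the two partners. The forming C1-C2 should be moderately long, and the forecaster reasoned that a ketone addition would reach the transition state with the new bond somewhat more developed than an aldehyde addition. The breaking C8-B7 should be stretched beyond its resting length. The forecaster concluded that bond making and bond breaking would both be partially advanced, and it judged the transition state central.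

How high is the climb? Energies are given in electronic energy at B3LYP-D3(BJ)/def2-TZVP//B3LYP-D3(BJ)/def2-SVP in the gas phase, unless something else is named, and a barrier is counted from the complex of the two partners. The calculation gives a barrier in electronic energy above the complex of the two partners at B3LYP-D3(BJ)/def2-TZVP//B3LYP-D3(BJ)/def2-SVP in the gas phase that comes to 17.3 kcal/mol. The blind forecast of 17.0 kcal/mol for the barrier in electronic energy above the complex of the two partners at B3LYP-D3(BJ)/def2-TZVP//B3LYP-D3(BJ)/def2-SVP in the gas phase came out 0.3 kcal/mol too low, which counts as a hit. Past the top comes a reaction energy of -27.8 kcal/mol in electronic energy between the minima at the two ends of the path at B3LYP-D3(BJ)/def2-TZVP//B3LYP-D3(BJ)/def2-SVP in the gas phase.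

Now to the geometry, beginning with the carbon-carbon bond that forms. The product has C1-C2 at 1.54 Å at the product end of the path. The optimised transition state has C1-C2 at 2.27 Å at the transition state. The forecast of 2.18 Å for C1-C2 came out 0.09 Å too short, which counts as a hit.

What about the bond that breaks? The reactant has C8-B7 at 1.59 Å at the reactant end of the path, and the computed transition state has C8-B7 at 1.73 Å at the transition state. The forecast of 1.78 Å for C8-B7 came out 0.05 Å too long, which counts as a hit.

That leaves the bond from boron to oxygen. Here you read B7-O4 at 1.58 Å, then B7-O4 at 1.37 Å at the product end of the path.

Now the look of the transition state. Bond orders are Wiberg bond orders in the IAO basis and charges are IAO charges, at B3LYP-D3(BJ)/def2-SVP. Among the three bonds that form or break you read C1-C2 with a bond order of 0.29 at the transition state, B7-O4 with a bond order of 0.65 and C8-B7 with a bond order of 0.69. The allyl chain and the carbonyl group show C6-C8 with a bond order of 1.21, C1-C6 with a bond order of 1.59 and O4-C2 with a bond order of 1.43.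

What do the orbitals of the two partners look like? Partner A has the HOMO of partner A at -6.6 eV at B3LYP-D3(BJ)/def2-SVP and the LUMO of partner A at 0.7 eV at B3LYP-D3(BJ)/def2-SVP. Partner B has the HOMO of partner B at -6.8 eV at B3LYP-D3(BJ)/def2-SVP and the LUMO of partner B at -0.8 eV at B3LYP-D3(BJ)/def2-SVP. Which pairing has the narrower gap? The gap from the HOMO of partner B to the LUMO of partner A at B3LYP-D3(BJ)/def2-SVP, 7.5 eV, is larger than the gap from the HOMO of partner A to the LUMO of partner B at B3LYP-D3(BJ)/def2-SVP, 5.8 eV.

And the charge? Partner B has given up 0.10 e of charge at the transition state, and partner A has taken up 0.10 e of charge at the transition state. Look at the carbonyl oxygen: the reactant end has O4 with a charge of -0.38 e at the reactant end of the path, and the transition state has O4 with a charge of -0.32 e at the transition state.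

How far has each bond come, then? B7-O4 stands at 58% of its change in bond order. C1-C2 stands at 30% of its change in bond order, and C8-B7 stands at 27% of its change in bond order. And the path as a whole? The path runs in one stage. The three forming and breaking bonds have made 38% of their change in bond order on average at the transition state. The blind forecast that the transition state would be central does not hold: this is an early transition state.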